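`[CH2:9]=[CH2:6].N[CH2:7][NH2:4]`

The bonds of this step change in a ring of six reacting atoms at the saddle point, C7, N4, H4, C9, C6 and H7, and the reaction as drawn is `[CH2:9]=[CH2:6].N[CH2:7][NH2:4]>>[H]/[N:4]=[CH:7]\N.[CH3:9][CH3:6]`. The bonds that change in this step: two carbon-hydrogen bonds form, a carbon-hydrogen bond breaks, a hydrogen-nitrogen bond breaks, a carbon-nitrogen single bond becomes a double bond and a carbon-carbon double bond becomes a single bond; the members of its class, steps that start from two molecules, drawn from a public data set and recomputed here, share this pattern. The sorting looks at the changing bonds and at which of them share an atom, at nothing beyond in the molecules; the members hold up to 10 non-hydrogen atoms. One molecule is ethene, `[CH2:9]=[CH2:6]`, in which C6 and C9 are the two methylene ends of the double bond and carry no substituent. The other is methanediamine, `N[CH2:7][NH2:4]`, whose single carbon, C7, bears two hydrogens, one of them H7, and two amino groups. N4 is the nitrogen of one amino group, and H4 is one of its two hydrogens; the second amino group on C7 carries no label. C7-H7 breaks and H7-C6 forms, which places H7 on C6. N4-H4 breaks and H4-C9 forms, which places H4 on C9. C7-N4 rises to a double bond, and C6-C9 drops to a single bond. The new molecules are formamidine, `[H]/[N:4]=[CH:7]\N`, in which C7 bears one hydrogen and the amino group and N4 bears one hydrogen, and ethane, `[CH3:9][CH3:6]`, in which C6 and C9 each bear three hydrogens. The two barriers told here count from the separated molecules; in this class two molecules meet at the saddle point; all at B3LYP-D3(BJ)/def2-SVP in the gas phase, the geometries and harmonic frequencies too. At absolute zero the vibrations still hold energy, the zero-point energy; its change up to the saddle point corrects the electronic barrier. -2.9 kcal/mol: that is the correction of this step, whose barrier is 33.1 kcal/mol in electronic energy and 30.2 kcal/mol with zero-point energy. Counted over 51 of the class's steps, the correction has a median of -3.2 kcal/mol; the middle four fifths reach from -3.7 kcal/mol to -2.8 kcal/mol; the step told here lies inside that range. To estimate a further step of this class, take 3.2 kcal/mol off its electronic barrier and expect to be within 0.5 kcal/mol, as for at least four in five counted steps. Applied here the rule yields 29.9 kcal/mol, the calculation 30.2 kcal/mol; that leaves 0.3 kcal/mol, which is inside the margin. On the same geometries the more reliable ωB97M-V/def2-TZVP gives this step an electronic barrier of 43.6 kcal/mol.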